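`C[C:3](=O)[N:4](C)/[C:5](C)=[N:8]/c1ccc(Cl)cc1`

What has to happen to C3-N8 and C3-N4 when `C[C:3](=O)[N:4](C)/[C:5](C)=[N:8]/c1ccc(Cl)cc1>>C[C:3](=O)[N:8](c1ccc(Cl)cc1)/[C:5](C)=[N:4]/C` runs from left to right?

The step drawn here, read from left to right, is a 1,3-shift of an acyl group between the two nitrogens of an amidine.

Let us take it slowly, from the left-hand structure. C3 is the carbonyl carbon of the acetyl group: it carries a methyl group and a doubly bonded oxygen, and its third bond goes to N4. N4 carries that acetyl group, a methyl group of its own and a single bond to C5. C5 is the carbon between the two nitrogens. It carries a methyl group, the single bond to N4 and a double bond to N8. N8 has two neighbours: C5 and the chlorophenyl ring, whose chlorine stands para to the ring carbon bonded to N8. The molecule is neutral and has no formal charges.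

Now the changes. One bond forms: C3-N8, between the carbonyl carbon and the nitrogen that bears the chlorophenyl ring. One bond breaks: C3-N4, which takes the acetyl group off the nitrogen that bears the methyl group. The two other changes lie in the amidine skeleton: N4-C5 rises to a double bond, and C5-N8 drops to a single bond. C3 keeps its methyl group and its oxygen, and C5 keeps its methyl group.

In the product, N8 bears the acetyl group, the chlorophenyl ring and C5, and N4 is doubly bonded to C5, with the methyl group as its one substituent.

Counted from the reactant at its lowest located minimum: electronic energies, gas phase, geometries from B3LYP-D3(BJ)/def2-SVP throughout. At B3LYP/def2-SVP this step's barrier is 31.6 kcal/mol, at B3LYP-D3(BJ)/def2-SVP 31.7 kcal/mol: a move by +0.1 kcal/mol. Over 49 steps of the class, computed alike, that change has a median of +0.1 kcal/mol; its middle eight tenths run from -0.8 kcal/mol to +0.8 kcal/mol: this step lies inside that span. The class's median move, +0.1 kcal/mol, is small: what counts on a next step of this class computed alike is the allowance: the barrier at B3LYP/def2-SVP with the median added came within 0.9 kcal/mol of the barrier at B3LYP-D3(BJ)/def2-SVP in eight of ten or more of these steps. For this step the sum is 31.7 kcal/mol and the barrier at B3LYP-D3(BJ)/def2-SVP 31.7 kcal/mol: 0.0 kcal/mol apart, within the allowance; without the median added the miss is 0.1 kcal/mol; this step is itself among the 49 steps counted.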